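A: What happens in this step, bond by bond, and how high is the climb: `CC[C:2](=[CH2:7])[CH2:9][N+:5](C)(C)[O-:1]>>CC[C:2]([CH2:7][O:1][N:5](C)C)=[CH2:9]`?

B: Let us take it slowly and read the drawing atom by atom. On the left, N5 bears a formal positive charge and O1, bonded to it, bears a formal negative charge. N5 also carries two methyl groups and the methylene carbon C9. C9 is joined to C2, and C2 carries an ethyl group and a double bond to the methylene end C7. O1 is bonded to N5, N5 to C9, C9 to C2, and C2 to C7, so O1 and C7 stand at the two ends of a chain of five atoms. On the right, the formal charges are gone. O1 now stands between N5 and C7, N5 keeps its two methyl groups, C2 keeps its ethyl group, and the double bond runs from C2 to C9.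

As drawn, from left to right, this step is a [2,3]-Meisenheimer rearrangement of an allylic amine oxide.

Comparing the two sides, C7-O1 forms and C9-N5 breaks. C2-C9 rises to a double bond, and C7-C2 drops to a single bond. Two things stay open until we walk the path: the sequence of the bond changes and the place of the transition state.

Here are the conventions for the walk. The setting, unless another is named: electronic energy, B3LYP-D3(BJ)/def2-SVP, the gas phase, with a barrier measured from the minimum at the reactant end of the path. Bond orders are Wiberg bond orders in the IAO basis.

Take C7 with O1, and C9 with N5: once 2% of the stretch of the path in which the bonds change lies behind, the electronic energy at B3LYP-D3(BJ)/def2-SVP in the gas phase has come to 5.7 kcal/mol above the minimum at the reactant end of the path; C7-O1 measures 2.74 Å (bond order 0.04), C9-N5 measures 1.61 Å (0.80).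

Do the two bonds change together or one after the other? Along the path C9-N5 changes before C7-O1. C9-N5 is half changed at 38% of the stretch of the path in which the bonds change, and C7-O1 is half changed at 65% of that stretch. Along the path the bonds change in one stage.

Where does the transition state lie? The transition state comes at 48% of the stretch of the path in which the bonds change.

Which of the two bonds has come further at that point? At the transition state, C9-N5 is further along than C7-O1.

And how far have the bond changes come there on average? Judged by how far the bond changes have come at the transition state, 45% on average (under 40% early, over 60% late), the transition state is central; the per cent of the stretch says where it lies on the way, which is another measure.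

How high is the climb to it? The calculation gives an 11.6 kcal/mol barrier at B3LYP-D3(BJ)/def2-SVP in the gas phase, in electronic energy, above the minimum at the reactant end of the path. Beside it stands a 22.4 kcal/mol barrier at ωB97M-V/def2-TZVP//B3LYP-D3(BJ)/def2-SVP in the gas phase, in electronic energy, above the minimum at the reactant end of the path.

Now return to the same pairs of atoms, C7 with O1 and C9 with N5, on the far side of the transition state: once 75% of the stretch of the path in which the bonds change lies behind, the electronic energy at B3LYP-D3(BJ)/def2-SVP in the gas phase has come to 7.7 kcal/mol above the minimum at the reactant end of the path; C7-O1 measures 1.81 Å (bond order 0.62), C9-N5 measures 2.42 Å (0.14).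

At 75% of that stretch the path is not yet at its end: the energy there lies 25.4 kcal/mol above the minimum at the product end of the path. For the whole step, the calculation finds a reaction energy of -17.7 kcal/mol at B3LYP-D3(BJ)/def2-SVP in the gas phase, in electronic energy, between the minima at the two ends of the path.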